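As drawn, `CC(=O)O/[CH:8]=[CH:5]/[CH:6]=[CH2:9].CN(C)C(=O)[C:4]#[CH:3]>>CC(=O)O[C@@H:8]1[CH:5]=[CH:6][CH2:9][CH:3]=[C:4]1C(=O)N(C)C` puts one substituent on each partner, and each sits directly on a reacting atom. In the four-carbon chain of C8, C5, C6 and C9, an acetoxy group is attached through its oxygen to C8, while C9 at the other end is a bare methylene end. On the alkyne, a dimethylamide group is attached through its carbonyl carbon to C4, and C3 carries only a hydrogen. Two bonds form, C9-C3 and C8-C4, so a ring of six atoms closes. C5-C8 drops to a single bond, C9-C6 drops to a single bond, and C6-C5 rises to a double bond. In the product the acetoxy group stands on the ring carbon C8, next to C4 with its amide.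

The step drawn here, read from left to right, is a Diels-Alder reaction with an alkyne as the dienophile.

Turning an acyl group about its bond to the alkyne carbon can give more than one saddle point, and only one of them is given here, so its barrier is not shown to be the lowest; a check of eight reactions of amide, aldehyde, trifluoromethyl ketone and diester alkynes (b3lyp-d3bj with def2-svp, up to five starts each) found two to four, the two lowest about the same in height on six, close on two.

What should such a pairing cost? The forecaster reasoned that the oxygen-bearing diene was electron-rich and that the amide-substituted alkyne was electron-poor. It argued that this match should lower the barrier relative to an unactivated pairing. The forecaster thought that an alkyne should be somewhat less reactive than a comparably substituted alkene because the linear carbon would have to bend. It judged the amide a weaker activator than an ester or ketone because nitrogen lone-pair donation would dampen its electron withdrawal. The forecaster concluded that a concerted barrier should stand somewhat above that of a strongly activated alkene dienophile. For the overall energy change, it reasoned that converting a triple bond into a ring double bond plus new single bonds should be strongly exothermic.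

A height needs a convention before it means anything: unless something else is named, barriers are counted from the separated molecules and given in electronic energy, in the gas phase, at ωB97M-V/def2-TZVP//B3LYP-D3(BJ)/def2-SVP. On that footing the saddle point has a barrier that comes to 15.6 kcal/mol in electronic energy above the separated molecules at ωB97M-V/def2-TZVP//B3LYP-D3(BJ)/def2-SVP in the gas phase. The blind forecast of 24.0 kcal/mol for the barrier in electronic energy above the separated molecules at ωB97M-V/def2-TZVP//B3LYP-D3(BJ)/def2-SVP in the gas phase was 8.4 kcal/mol too high.

The same saddle point can be quoted in other kinds of energy. With the zero-point term included, it has a barrier that comes to 17.1 kcal/mol in electronic energy with zero-point energy above the separated molecules at ωB97M-V/def2-TZVP//B3LYP-D3(BJ)/def2-SVP in the gas phase. The next kind is enthalpy, which gives a barrier that comes to 16.2 kcal/mol in enthalpy above the separated molecules at ωB97M-V/def2-TZVP//B3LYP-D3(BJ)/def2-SVP in the gas phase. Harmonic free energy brings a barrier that comes to 31.5 kcal/mol in free energy (harmonic, 1 atm) above the separated molecules at ωB97M-V/def2-TZVP//B3LYP-D3(BJ)/def2-SVP in the gas phase.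

The harmonic picture can be replaced for the soft vibrations. Grimme's treatment of low modes places each vibration's entropy between that of a harmonic oscillator and that of a free rotor, the softer the vibration the closer to the rotor, while zero-point energy and enthalpy stay harmonic. Under that treatment the saddle point has a barrier that comes to 31.9 kcal/mol in free energy (low modes after Grimme, 1 atm) above the separated molecules at ωB97M-V/def2-TZVP//B3LYP-D3(BJ)/def2-SVP in the gas phase.

The remaining choice is the standard state. With the harmonic treatment, the new standard state gives a barrier that comes to 29.6 kcal/mol in free energy (harmonic, 1 M) above the separated molecules at ωB97M-V/def2-TZVP//B3LYP-D3(BJ)/def2-SVP in the gas phase. With the low-mode treatment, it gives a barrier that comes to 30.0 kcal/mol in free energy (low modes after Grimme, 1 M) above the separated molecules at ωB97M-V/def2-TZVP//B3LYP-D3(BJ)/def2-SVP in the gas phase.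

Beyond the saddle point lies the product.

The step has a -59.8 kcal/mol reaction energy in electronic energy between the minima at the two ends of the path at ωB97M-V/def2-TZVP//B3LYP-D3(BJ)/def2-SVP in the gas phase. The path has a -58.0 kcal/mol reaction energy in electronic energy between the minima at the two ends of the path at B3LYP-D3(BJ)/def2-SVP in the gas phase. The reaction has a -65.7 kcal/mol reaction energy in electronic energy between the separate, relaxed molecules of the two sides at ωB97M-V/def2-TZVP//B3LYP-D3(BJ)/def2-SVP in the gas phase. The blind forecast of -41.0 kcal/mol for the reaction energy in electronic energy between the separate, relaxed molecules of the two sides at ωB97M-V/def2-TZVP//B3LYP-D3(BJ)/def2-SVP in the gas phase was 24.7 kcal/mol too high.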